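What does a bromine in place of a fluorine on the ketene do to its barrier with this aldehyde?

Let us go slowly and begin with the drawings. The bromo member is `O=C=CBr` meeting `O=CCC1CCCC1`, and the fluoro member is `O=C=CF` meeting that same aldehyde. Written with labels, the bromo step is `O=[C:4]=[CH:8]Br.C1CCC(C[CH:3]=[O:7])C1>>O=[C:4]1[C@@H:8](Br)[C@@H:3](CC2CCCC2)[O:7]1`, and the fluoro step is `O=[C:4]=[CH:8]F.C1CCC(C[CH:3]=[O:7])C1>>O=[C:4]1[C@H:8](F)[C@H:3](CC2CCCC2)[O:7]1`. The aldehyde partner carries a five-membered carbon ring on a methylene link, and this part stays untouched in the drawings of both reactions.

Now read the bonds. C8-C3 is a new bond, and C4-O7 is the second new bond, which closes the ring. C8-C4 drops to a single bond, and so does C3-O7. The product of either member is drawn with a four-membered ring holding three carbons and one oxygen.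

Where is the change? The halogen sits directly on C8, a reacting atom, and C8 is bonded to C4, the other ketene carbon. The aldehyde carbon C3 and its oxygen O7 lie across the new bonds from the halogen. That leaves several open questions. How high is the barrier in each member? What charge does C8 carry at the saddle point? Does the neighbour C4 feel the swap? Have the forming bonds come equally far? Where does each step end?

Begin with the energies. Barriers are counted from the complex of the two partners; unless something else is named they are given in electronic energy, in the gas phase, at ωB97M-V/def2-TZVP//B3LYP-D3(BJ)/def2-SVP. Setting the two members side by side, from the fluoro member to the bromo member the barrier in electronic energy above the complex of the two partners at ωB97M-V/def2-TZVP//B3LYP-D3(BJ)/def2-SVP in the gas phase goes up by 5.0 kcal/mol, from 17.6 kcal/mol to 22.6 kcal/mol.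

Next, the two saddle points. The bond orders are of Wiberg's kind, in the IAO basis and the charges are IAO charges, at B3LYP-D3(BJ)/def2-SVP. As for their position on the path, the transition state is early in both members.

The halogen stands on C8, and this atom is the place to look at now. In the calculation, the charge on C8 at the transition state of the bromo member, -0.39 e, is more negative than that at the transition state of the fluoro member, -0.04 e.

One atom along lies C4, the carbon that takes the new bond to O7. What charge does it carry? Here the charge on C4 at the transition state of the fluoro member, 0.42 e, is more negative than that at the transition state of the bromo member, 0.45 e.

And the forming bonds, along with the two atoms of the aldehyde? For these, the two members are about the same in the mean share of their change in bond order that the two forming bonds have made, the charge on C3, the charge on O7 and the synchronicity, all at the transition state.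

Then the far end of the path, with the four-membered ring closed. Comparing the two products with their complexes, the reaction energy in electronic energy between the minima at the two ends of the path at ωB97M-V/def2-TZVP//B3LYP-D3(BJ)/def2-SVP in the gas phase for the bromo member, -32.3 kcal/mol, is higher than that for the fluoro member, -39.6 kcal/mol.

Last, a second look at the two members. The fluoro member has a barrier for the fluoro member of 15.8 kcal/mol in electronic energy above the complex of the two partners at B3LYP-D3(BJ)/def2-SVP in the gas phase. The bromo member has a barrier for the bromo member of 20.8 kcal/mol in electronic energy above the complex of the two partners at B3LYP-D3(BJ)/def2-SVP in the gas phase.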